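Start with what is drawn, and keep your eye on the atoms that carry labels: `[CH3:9][OH:7].CC(C)(c1cccc(F)c1)[CH:3]=[O:5]>>[CH2:9]=[O:7].CC(C)(c1cccc(F)c1)[CH2:3][OH:5]`. What sits on the reacting atoms? In the aldehyde, C3 carries the oxygen O5 and a hydrogen, and its neighbour is a carbon with two methyl groups and a benzene ring that bears a fluorine. In the alcohol, C9 carries O7 and three hydrogens, one of them H9, and O7 carries H7.

Which bonds have to change? Trace the two named hydrogens across the arrow. H9 sits on C9 on the left and on C3 on the right, so H9-C9 breaks and H9-C3 forms. H7 sits on O7 on the left and on O5 on the right, so O7-H7 breaks and H7-O5 forms. C9-O7 rises to a double bond, and C3-O5 drops to a single bond. As drawn, from left to right, this step is an uncatalysed transfer of two hydrogens from an alcohol to a carbonyl group.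

Where does the geometry come from? The saddle point and the minima on both sides were optimised at B3LYP-D3(BJ)/def2-SVP, and each other level you meet here is a single point on those structures. Two things are open. How high does the saddle point stand above the separated molecules? And how far does that number differ from level to level?

A word on the convention: energies are given in electronic energy at B3LYP-D3(BJ)/def2-SVP in the gas phase, unless something else is named, and a barrier is counted from the separated molecules.

What does a change of basis set do to the barrier? In electronic energy in the gas phase, the change from B3LYP-D3(BJ)/def2-SVP to B3LYP-D3(BJ)/6-31G(d)//B3LYP-D3(BJ)/def2-SVP raises the barrier, counted from the separated molecules, by 3.8 kcal/mol. And a change of functional, with the basis set kept? In electronic energy in the gas phase, the change from B3LYP-D3(BJ)/def2-SVP to PBE0-D3(BJ)/def2-SVP//B3LYP-D3(BJ)/def2-SVP lowers the barrier, counted from the separated molecules, by 2.1 kcal/mol.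

Where, then, do the barriers themselves stand? In this calculation, the barrier in electronic energy above the separated molecules in the gas phase, always with the saddle point and the minima on both sides as optimised at B3LYP-D3(BJ)/def2-SVP, comes to 21.6 kcal/mol at B3LYP-D3(BJ)/def2-SVP, 25.3 kcal/mol at B3LYP-D3(BJ)/6-31G(d) and 19.4 kcal/mol at PBE0-D3(BJ)/def2-SVP.

Now turn to the two ends of the step. How do the relaxed molecules on the right stand against those on the left? Take the levels in the same order as before. The calculation has a reaction energy in electronic energy between the separate, relaxed molecules of the two sides at B3LYP-D3(BJ)/def2-SVP in the gas phase that comes to 4.2 kcal/mol. Next comes a reaction energy in electronic energy between the separate, relaxed molecules of the two sides at B3LYP-D3(BJ)/6-31G(d)//B3LYP-D3(BJ)/def2-SVP in the gas phase that comes to 4.9 kcal/mol. The third entry is a reaction energy in electronic energy between the separate, relaxed molecules of the two sides at PBE0-D3(BJ)/def2-SVP//B3LYP-D3(BJ)/def2-SVP in the gas phase that comes to 4.3 kcal/mol.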